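`C[C:7](=O)[O:9]/[CH:8]=[C:4](/CC#N)[C:5](C)=[O:2]>>C[C:7](=O)[O:2]/[C:5](C)=[C:4](/CC#N)[CH:8]=[O:9]`

`C[C:7](=O)[O:9]/[CH:8]=[C:4](/C1CC1)[C:5](C)=[O:2]>>C[C:7](=O)[O:2]/[C:5](C)=[C:4](/C1CC1)[CH:8]=[O:9]`

Each of the two reactions drawn here, read from left to right, is a 1,5-shift of an acyl group between the two oxygens of an enol ester of a 1,3-dicarbonyl compound.

Both reactions share one frame: an acetyl group, with C7 as its carbonyl carbon, is bound through O9 to the alkene carbon C8, and a ketone carbonyl, C5 double-bonded to O2 and carrying a methyl group, stands on the neighbouring alkene carbon C4. In the cyanomethyl member and the cyclopropyl member alike, O2-C7 forms and O9-C7 breaks in the same step, so the acetyl group passes from O9 to O2. Along the chain of O2, C5, C4, C8 and O9, the drawn bonds change as well: O2-C5 drops to a single bond, C5-C4 rises to a double bond, C4-C8 drops to a single bond, and C8-O9 rises to a double bond. The one group that differs stands on C4: a methylene carrying a cyano group in the cyanomethyl member, and a cyclopropyl group joined through one ring carbon in the cyclopropyl member. The cyclopropyl ring has three carbon atoms. C4 is the central atom of the chain, directly bonded to C5 and C8, the carbons that carry the reacting oxygens. Each product is again an enol ester: C5 carries the methyl group and O2 with its acetyl group, and C8, with its hydrogen, is an aldehyde carbon double-bonded to O9.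

Each structure is the one optimised in the gas phase, and the solvent model is laid on it by a single point; which barrier is the lower is said only for gaps over 1.0 kcal/mol; either member's barrier starts from the reactant at its lowest located minimum; the kind of energy and the level stay the same throughout: electronic energy, at B3LYP-D3(BJ)/def2-SVP. The barriers in the gas phase are 18.0 kcal/mol for the cyanomethyl member and 15.4 kcal/mol for the cyclopropyl member: the cyclopropyl member has the lower one, by 2.6 kcal/mol. The cyanomethyl member's barrier stands at 18.0 kcal/mol and the cyclopropyl member's at 15.8 kcal/mol in a conductor-like polarizable continuum model of toluene: the two lie 2.2 kcal/mol apart, and the cyclopropyl member has the lower barrier. The change from the gas phase to the conductor-like model of toluene moves the cyanomethyl member's barrier by 0.0 kcal/mol and the cyclopropyl member's by +0.4 kcal/mol: the gap (the cyclopropyl member's barrier less the cyanomethyl member's) goes from -2.6 kcal/mol to -2.2 kcal/mol and so moves by 0.4 kcal/mol. Across 311 counted pairs of 235 reactions in this class, barriers move by 0.3 kcal/mol in the median, gaps by 0.2 kcal/mol, each taken without its sign; in eight of ten pairs the gap moves by 0.5 kcal/mol at most; 175 of the pairs have a gap that is called in the gas phase: in the conductor-like model of toluene the order is kept in 158 of these, turned round in none and too close to call in 17; the count holds this pair too. Should a further pair of this class come up, the gap in the gas phase stands for the gap in the conductor-like model of toluene, give or take 0.5 kcal/mol in eight cases of ten; against a gap's 0.2 kcal/mol, a barrier's own median move is 0.3 kcal/mol: more, but not twice as much; none of these numbers says how accurate the continuum model is. This pair's gap moves by 0.4 kcal/mol, within the 0.5 kcal/mol that eight of ten keep; and the order stands: the lower barrier is the cyclopropyl member's in the gas phase and in the conductor-like model of toluene.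

How often such an estimate holds was counted on some computed cases of the class; for further cases it may hold less often.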